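I start with the drawing. `[CH2:8]=[NH+:1][CH2-:7]` is a chain of three atoms. N1 stands in the middle, with one hydrogen and the formal plus charge. C8 and C7 are the methylene ends, and C7 carries the formal minus charge. C8 is double-bonded to N1. The alkene `CC(C)/[CH:9]=[CH:2]\C` is the partner. C9 bears an isopropyl group, C2 bears a methyl group, and each of these two carbons has one hydrogen. I write the whole change out: `[CH2:8]=[NH+:1][CH2-:7].CC(C)/[CH:9]=[CH:2]\C>>CC(C)[C@@H:9]1[CH2:7][NH:1][CH2:8][C@@H:2]1C`.

Now I read the bonds. C8-C2 forms. C7-C9 forms. C8-N1 drops to a single bond. C2-C9 drops to a single bond. The product `CC(C)[C@@H:9]1[CH2:7][NH:1][CH2:8][C@@H:2]1C` is a ring of five atoms with one nitrogen. N1 ends neutral, with its hydrogen still on it. The isopropyl group stands on C9, next to C7. The methyl group stands on C2, next to C8. C9 and C2 are stereocentres in the drawn product.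

Where is the fork, then? The drawn bonds show none. Both paths make C8-C2 and C7-C9 and reach this one product. On both paths the reacting atoms form a ring of five atoms at the transition state. The paths go by their names: one is endo, the other exo. The reference group for those names is the methyl group on C2.

I note what is open. How far has each new bond come at each transition state? Where on the path does each transition state stand? How high is each barrier? Do the two transition states differ in their charges?

I fix the terms for bonds and charges: the charges are IAO charges and the bond orders are of Wiberg's kind, in the IAO basis, at B3LYP-D3(BJ)/def2-SVP.

Endo first. Which of C8-C2 and C7-C9 has come further at its transition state? At the endo transition state, C8-C2 and C7-C9 are about equally far along. Exo next, and I put that question again. At the exo transition state, C8-C2 and C7-C9 are about equally far along. Where do these saddle points stand between the separated molecules and the product? The transition state is early in both paths.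

Now I turn to the heights of the two saddle points. The setting, unless another is named: electronic energy, ωB97M-V/def2-TZVP//B3LYP-D3(BJ)/def2-SVP, the gas phase, with a barrier measured from the separated molecules. In the calculation, from the exo path to the endo path the barrier in electronic energy above the separated molecules at ωB97M-V/def2-TZVP//B3LYP-D3(BJ)/def2-SVP in the gas phase goes up by 1.4 kcal/mol, from 2.8 kcal/mol to 4.2 kcal/mol. The fork now has its answer: the exo path is favoured over the endo path, of the paths computed.

What sets the two transition states apart? I look at the progress of the forming bonds and at the charges on the four carbons that react. The two paths are about the same in the mean share of their change in bond order that the two forming bonds have made, the charge on C8, the charge on C7, the charge on C2, the charge on C9 and the synchronicity, all at the transition state.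

Both paths end at one drawn product. What is the reaction energy on each? The reaction energy in electronic energy between the separate, relaxed molecules of the two sides at ωB97M-V/def2-TZVP//B3LYP-D3(BJ)/def2-SVP in the gas phase on the exo path, -72.0 kcal/mol, and that on the endo path, -72.0 kcal/mol, are about the same.

One question remains: how do the two barriers compare at the level used for the geometries? The barrier in electronic energy above the separated molecules at B3LYP-D3(BJ)/def2-SVP in the gas phase on the exo path, 0.7 kcal/mol, and that on the endo path, 1.6 kcal/mol, are about the same.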